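`[F:5][C:1][F:3].CCO[C:6]#[C:9]CC`

C1 in `[F:5][C:1][F:3]` has only two substituents, the fluorine atoms F5 and F3, and it is bonded to no other carbon. In `CCO[C:6]#[C:9]CC` a triple bond joins C6 and C9. An ethoxy group stands on C6, bound through its oxygen atom, and an ethyl group stands on C9, bound through its methylene end. The whole change as drawn is `[F:5][C:1][F:3].CCO[C:6]#[C:9]CC>>CCO[C:6]1=[C:9](CC)[C@:1]1([F:5])[F:3]`. As drawn, from left to right, this step is an addition of a singlet carbene to an alkyne (a cyclopropene forms). Read from the drawing, the two bonds that form are C1-C9 and C1-C6. The two ends of the triple bond carry different groups, so these are two different bonds: C1-C9 ends at the carbon with the ethyl group, and C1-C6 ends at the carbon with the ethoxy group. The ring of `CCO[C:6]1=[C:9](CC)[C:1]1([F:5])[F:3]` has three members. In that drawing C1 has four single bonds, two of them to fluorine and the others to C9 and C6. C6 has three neighbours, namely the oxygen atom, C9 and C1, and C9 has the ethyl group, C6 and C1 as its three. C9-C6 is drawn as a double bond there, where the alkyne has a triple bond. The ethoxy group and the ethyl group keep all their drawn bonds, and both fluorine atoms stay on C1.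

From here on, barriers are counted from the complex of the two partners; unless something else is named they are given in electronic energy, in the gas phase, at B3LYP-D3(BJ)/def2-SVP. Likewise, by bond order is meant the Wiberg bond order in the IAO basis. Two contacts carry the reaction, C1-C9 and C1-C6, and at 24% of the stretch of the path in which the bonds change the electronic energy at B3LYP-D3(BJ)/def2-SVP in the gas phase is 3.4 kcal/mol above the complex of the two partners, with C1-C9 at 2.57 Å (bond order 0.20), C1-C6 at 2.23 Å (0.21). Where does the transition state lie? The transition state comes at 33% of the stretch of the path in which the bonds change. How high does it stand? The climb to it comes out as a barrier of 3.8 kcal/mol in electronic energy above the complex of the two partners at B3LYP-D3(BJ)/def2-SVP in the gas phase. Beside that value stands a barrier of 7.4 kcal/mol in electronic energy above the complex of the two partners at ωB97M-V/def2-TZVP//B3LYP-D3(BJ)/def2-SVP in the gas phase. Is this saddle point early or late? Judged by how far the bond changes have come at the transition state, 26% on average (under 40% early, over 60% late), the transition state is early; the per cent of the stretch says where it lies on the way, which is another measure. Along the path the bonds change in one stage. What lengths and bond orders do C1-C9 and C1-C6 reach at the close of the stretch? At 100% of the stretch of the path in which the bonds change the electronic energy at B3LYP-D3(BJ)/def2-SVP in the gas phase is 38.8 kcal/mol below the complex of the two partners, with C1-C9 at 1.58 Å (bond order 0.89), C1-C6 at 1.41 Å (1.04). At 100% of that stretch the path is not yet at its end: the energy there lies 19.8 kcal/mol above the minimum at the product end of the path. The calculation assigns the step a -58.6 kcal/mol reaction energy in electronic energy between the minima at the two ends of the path at B3LYP-D3(BJ)/def2-SVP in the gas phase.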